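`O=[C:8]=[CH2:4].CS[C:1]#[CH:2]`

What stays the same in both reactions: the partner `[CH2:4]=[C:8]=O`, with C4 as its methylene end and C8 as its carbonyl carbon, and an alkyne with a hydrogen on C2 and one group on C1. Drawn for the methylthio member, the reaction is `O=[C:8]=[CH2:4].CS[C:1]#[CH:2]>>CS[C:1]1=[CH:2][CH2:4][C:8]1=O`. Two bonds form, C4-C2 and C8-C1. C4-C8 drops to a single bond. C1-C2 is a triple bond in the alkyne and a double bond in the product. The drawn product holds a four-membered ring.

The one thing that changes is the group on C1: methylthio in `[CH:2]#[C:1]SC`, difluoromethyl in `[CH:2]#[C:1]C(F)F`. That puts the group directly on an atom that gains a bond, the one to C8. C2, one atom along, takes the other new bond. Questions for later: how high is the barrier in each member? Does the swap show up at C8-C1, at C4-C2, or at both? Where does each step end?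

Energy convention for these notes: the setting, unless another is named: electronic energy, ωB97M-V/def2-TZVP//B3LYP-D3(BJ)/def2-SVP, the gas phase, with a barrier measured from the complex of the two partners. From the difluoromethyl member to the methylthio member the barrier in electronic energy above the complex of the two partners at ωB97M-V/def2-TZVP//B3LYP-D3(BJ)/def2-SVP in the gas phase goes down by 2.6 kcal/mol, from 34.5 kcal/mol to 31.9 kcal/mol.

Now the transition states, one bond at a time, with a note on terms up front: bond orders are Wiberg bond orders in the IAO basis, at B3LYP-D3(BJ)/def2-SVP. Start with the bond that ends on the substituted carbon. C8-C1 at the transition state of the difluoromethyl member, 1.70 Å, is shorter than that bond at the transition state of the methylthio member, 1.74 Å. Then the bond at C2: C4-C2 at the transition state of the methylthio member, 2.49 Å, is shorter than that bond at the transition state of the difluoromethyl member, 2.57 Å.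

Which of the two new bonds has come further in each member? At the transition state of the methylthio member, C8-C1 is further along than C4-C2, and C8-C1 is further along than C4-C2 at the transition state of the difluoromethyl member. Where along the path do the two saddle points sit? The transition state is central in both members. And how do the members compare in progress and evenness? The two members are about the same in the mean share of their change in bond order that the two forming bonds have made and the synchronicity, all at the transition state.

The end of the path comes next. For the step as a whole, the reaction energy in electronic energy between the minima at the two ends of the path at ωB97M-V/def2-TZVP//B3LYP-D3(BJ)/def2-SVP in the gas phase for the difluoromethyl member, -37.9 kcal/mol, and that for the methylthio member, -36.9 kcal/mol, are about the same. A second pair of barriers goes in these notes beside the first: a barrier of 26.8 kcal/mol in electronic energy above the complex of the two partners at B3LYP-D3(BJ)/def2-SVP in the gas phase for the methylthio member, and a barrier of 28.9 kcal/mol in electronic energy above the complex of the two partners at B3LYP-D3(BJ)/def2-SVP in the gas phase for the difluoromethyl member.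

Back to the bond at C2 for the last question. Does the C4-C2 distance at the transition state go along with the barrier here?

In this pair the lower barrier in electronic energy above the complex of the two partners at ωB97M-V/def2-TZVP//B3LYP-D3(BJ)/def2-SVP in the gas phase goes with the shorter C4-C2 distance at the transition state.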